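Question: for the ring closure between `C[N-:4][N+:8]#[C:5]C(F)(F)F` and `[CH:3]#[C:7]C(=O)N(C)C` that gives `CN(C)C(=O)c1cn(C)nc1C(F)(F)F`, how high is the barrier, how long are the two forming bonds at the saddle point, and where on the path does that saddle point lie?

On seeing the structures, the forecaster thought of a cycloaddition in which a three-atom unit adds across a triple bond in one kinetic step. The drawn structures set the frame. The chain N4, N8, C5 carries a methyl group on N4 and a trifluoromethyl group on C5. The alkyne has a hydrogen on C3 and the dimethylamide group on C7. C5-C7 forms and N4-C3 forms, and the product is a five-membered ring with two adjacent nitrogen atoms.

The forecaster reasoned that the ring product would give the step a very large pull toward the product side. It reasoned that the saddle point should therefore come before much of the bond making has happened, and that it would be early. On the barrier, the forecaster argued that the trifluoromethyl group and the amide group would each pull the orbitals of their own molecule down, so that no clean pairing of a nucleophile with an electrophile could be expected. The forecaster judged that the three-atom unit should nonetheless be very reactive by nature and should bend cheaply. The climb was expected to be an easy one, and attraction between the approaching molecules was expected to help further. On the lengths, the forecaster thought that the carbon-carbon contact at the substituted alkyne carbon would have the better overlap and should be the shorter of the two. The nitrogen end reaching for the terminal alkyne carbon was expected to be the longer contact.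

Now the computed answer, beginning with names: partner A is `C[N-:4][N+:8]#[C:5]C(F)(F)F`, which bears N4, C5 and N8, and partner B is `[CH:3]#[C:7]C(=O)N(C)C`, which bears C3 and C7. At the saddle point the reacting atoms form a ring of five atoms, and the vibrational analysis there shows a single imaginary frequency of 323i cm-1. The optimised structure has C5-C7 at 2.37 Å at the transition state. On this carbon-carbon distance, the forecast of 2.20 Å for C5-C7 was 0.17 Å too short. The other contact appears as N4-C3 at 2.36 Å. The forecast of 2.40 Å for N4-C3 was 0.04 Å too long, which counts as a hit. For reference, the finished ring has C5-C7 at 1.42 Å at the product end of the path and N4-C3 at 1.36 Å.

The energy comes next, and a convention is needed for it: barriers are counted from the separated molecules; unless something else is named they are given in electronic energy, in the gas phase, at B3LYP-D3(BJ)/def2-TZVP//B3LYP-D3(BJ)/def2-SVP. Splitting the climb into its parts at the level of the geometry, the 9.9 kcal/mol of electronic energy to distort partner A, the 4.2 kcal/mol of electronic energy to distort partner B and the electronic interaction energy of -14.1 kcal/mol between them add up to the barrier of 0.0 kcal/mol in electronic energy above the separated molecules at B3LYP-D3(BJ)/def2-SVP in the gas phase. With the larger basis set on the same geometry the calculation finds a barrier in electronic energy above the separated molecules at B3LYP-D3(BJ)/def2-TZVP//B3LYP-D3(BJ)/def2-SVP in the gas phase that comes to 4.3 kcal/mol. Here the blind forecast of 9.0 kcal/mol for the barrier in electronic energy above the separated molecules at B3LYP-D3(BJ)/def2-TZVP//B3LYP-D3(BJ)/def2-SVP in the gas phase was 4.7 kcal/mol too high. The whole step ends with a -108.0 kcal/mol reaction energy in electronic energy between the separate, relaxed molecules of the two sides at B3LYP-D3(BJ)/def2-TZVP//B3LYP-D3(BJ)/def2-SVP in the gas phase.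

What remains is the place of the saddle point on the path, which is read from the bond orders; by bond order is meant the Wiberg bond order in the IAO basis, by charge the IAO charge, at B3LYP-D3(BJ)/def2-SVP. In the calculation C5-C7 stands at 15% of its change in bond order at the transition state, and N4-C3 stands at 16% of its change in bond order. The bonds already present in the two molecules show a bond order of 1.53 for N8-N4, a bond order of 2.04 for C5-N8 and a bond order of 2.61 for C7-C3. As to charge passed between the molecules, partner A has given up 0.05 e of charge at the transition state. Regarding the position, the blind forecast that the transition state would be early holds: this is an early transition state.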